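`F[CH:8](F)[N+:6]#[C-:2]`

Two fluorine atoms and one hydrogen sit on C8 in the reactant, and the fourth partner of C8 is N6: `F[CH:8](F)[N+:6]#[C-:2]`. The product is `F[CH:8](F)[C:2]#[N:6]`. The step drawn here, read from left to right, is a rearrangement of an isocyanide to a nitrile.

What is each molecule? The reactant is difluoromethyl isocyanide: N6 carries a formal positive charge and a triple bond to C2, and C2, with a formal negative charge, has no other partner. The product is difluoroacetonitrile: C2 is bonded to both C8 and N6, N6 ends the chain, and neither atom carries a formal charge.

Which bonds must change between these two drawings? C8-C2 is the new bond on the product side, joining the carbon of the difluoromethyl group to the carbon that ends the chain in the reactant. C8-N6 breaks.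

The geometries come from B3LYP-D3(BJ)/def2-SVP and stay the same at both levels; reaction energies are differences between the reactant and the product, each at its lowest located minimum; the energies are electronic, in the gas phase. This step's reaction energy is -12.5 kcal/mol at B3LYP-D3(BJ)/def2-SVP and -13.8 kcal/mol at B3LYP-D3(BJ)/def2-TZVP: the reaction energy shifts by -1.3 kcal/mol. For this class (192 counted steps), the median shift is -1.6 kcal/mol and eight of ten fall between -1.7 kcal/mol and -1.3 kcal/mol; this step, one of those counted, lies at the upper end of that span. Given a further step of the class, the estimate of the reaction energy at B3LYP-D3(BJ)/def2-TZVP is the value at B3LYP-D3(BJ)/def2-SVP less 1.6 kcal/mol; the margin is 0.3 kcal/mol (how far the span above reaches from its median); such a margin covers the move from one level to the other and says nothing of the error left at the second. Worked on this step, -12.5 kcal/mol less 1.6 kcal/mol makes -14.1 kcal/mol, against -13.8 kcal/mol at B3LYP-D3(BJ)/def2-TZVP; the difference, 0.3 kcal/mol, is inside the margin.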